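Take this step, class, and read it with me: `[H]/N=[CH:3]/C.[H]/N=[C:4](C)/[N:7]=[N:5]\[H]>>[H]/N=[C:3](C)\[C:4](C)=N\[H].[H][H].[N:5]#[N:7]`. Which bonds have to be made and broken? Two bonds form, H5-H3 and C4-C3. Three break: C3-H3, C4-N7 and N5-H5. N7-N5 is drawn double on the left and triple on the right. Now look at where the atoms sit. H5 sits on N5, and N5 is double-bonded to N7. N7 sits on C4, which carries a methyl group. H3 sits on C3, which carries a methyl group as well. What comes out of all this? H5 and H3 leave as one molecule, N5 and N7 leave as another, and C3 and C4 end up joined in the third product.

In the calculation, the reacting atoms form a ring of six atoms at the saddle point. You can walk round it: H5, H3, C3, C4, N7, N5 and back to H5. The saddle point and the minima on both sides were optimised at B3LYP-D3(BJ)/def2-SVP, and every other level here is a single point on those geometries. So what is open? How high is the barrier at the level of the geometry? What do the two single points give? And how far does each of them stand from the level of the geometry?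

One convention comes before any number: energies are given in electronic energy at B3LYP-D3(BJ)/def2-SVP in the gas phase, unless something else is named, and a barrier is counted from the separated molecules. Start with the level of the geometry, where the calculation arrives at a barrier of 55.6 kcal/mol in electronic energy above the separated molecules at B3LYP-D3(BJ)/def2-SVP in the gas phase. The first single point yields a barrier of 65.9 kcal/mol in electronic energy above the separated molecules at M06-2X/def2-TZVP//B3LYP-D3(BJ)/def2-SVP in the gas phase. The second yields a barrier of 67.7 kcal/mol in electronic energy above the separated molecules at ωB97M-V/def2-TZVP//B3LYP-D3(BJ)/def2-SVP in the gas phase.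

What about the overall step? You start again at the level of the geometry, with a -38.9 kcal/mol reaction energy in electronic energy between the separate, relaxed molecules of the two sides at B3LYP-D3(BJ)/def2-SVP in the gas phase. Then comes a -45.0 kcal/mol reaction energy in electronic energy between the separate, relaxed molecules of the two sides at M06-2X/def2-TZVP//B3LYP-D3(BJ)/def2-SVP in the gas phase, and after it a -43.4 kcal/mol reaction energy in electronic energy between the separate, relaxed molecules of the two sides at ωB97M-V/def2-TZVP//B3LYP-D3(BJ)/def2-SVP in the gas phase.

Now return to the barrier and take the shifts, in the same order as before. For the first single point, in electronic energy in the gas phase, the change from B3LYP-D3(BJ)/def2-SVP to M06-2X/def2-TZVP//B3LYP-D3(BJ)/def2-SVP raises the barrier, counted from the separated molecules, by 10.3 kcal/mol. For the second, in electronic energy in the gas phase, the change from B3LYP-D3(BJ)/def2-SVP to ωB97M-V/def2-TZVP//B3LYP-D3(BJ)/def2-SVP raises the barrier, counted from the separated molecules, by 12.1 kcal/mol.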